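No bond has to be made between atoms that were unconnected in `CC(C)(C)[C@@H]1C[C@:5]2(C)[N:2]=[N:3][C@H:1]1[N:9]=[N:4]2>>CC(C)(C)[C@@H]1C[C:5](C)=[N:2][N:3]=[CH:1]1.[N:9]#[N:4]`, and two bonds have to break: C5-N4 and N9-C1. The reactant is one neutral molecule in which the carbons C1 and C5 are joined by three separate links. One link is the nitrogen pair N2 and N3, doubly bonded to each other, with N2 on C5 and N3 on C1. Another is the nitrogen pair N4 and N9, also doubly bonded to each other, with N4 on C5 and N9 on C1. The remaining link has two carbons, a methylene group on C5 and a methine carbon on C1. C5 carries a methyl group, C1 carries a hydrogen, and the methine carbon next to C1 carries a tert-butyl group. N4 and N9 leave as dinitrogen, in which N4-N9 rises to a triple bond. In the ring that stays behind, C5-N2 rises to a double bond, C1-N3 rises to a double bond, and N3-N2 drops to a single bond. The organic product is a ring of six atoms, two adjacent nitrogens and four carbons. We have computed 30 reactions of this reaction's class ourselves and counted them into a card (the numbers of one class's reactions, counted together); as drawn, each of them is a retro-Diels-Alder loss of dinitrogen from the bridged adduct of an azine and an alkene or allene; they all start from the adduct of 3-methyl-1,2,4,5-tetrazine, pyridazine or a 1,2,4-triazine, and a monosubstituted alkene, an (E)-1,2-disubstituted alkene, a 1,1-disubstituted alkene or a cyclopropene; they have 13 to 15 non-hydrogen atoms in all. At ωB97M-V/def2-TZVP//B3LYP-D3(BJ)/def2-SVP in the gas phase, all energies are electronic; a barrier counts from the minimum at the reactant end of the path. With 10.2 kcal/mol as their median, eight of ten of the card's barriers fall between 9.3 kcal/mol and 12.6 kcal/mol. As an estimate for a member left out, the median of the others has a mean absolute error of 1.1 kcal/mol; for 83% of the members it lies within two kcal/mol. The card's estimate for this reaction, made without it, comes to 10.2 kcal/mol. Calculated, this reaction's barrier is 12.1 kcal/mol. That lies inside the span of the card's middle eight tenths. At 1.9 kcal/mol too low, the estimate's miss is larger than the card's mean error of 1.1 kcal/mol. For the two breaking bonds the card keeps two counts: one of the shorter and one of the longer in each reaction; at the saddle point, the card has the shorter breaking bond (N9-C1 here) between 1.77 Å and 1.81 Å in eight of ten reactions and estimates 1.80 Å; calculated: 1.80 Å; the card has the longer breaking bond (C5-N4 here) between 1.83 Å and 1.88 Å in eight of ten reactions and estimates 1.84 Å; calculated: 1.83 Å.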